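`COc1ccc([N:6]([SiH3:2])[C:3](C)=[O:5])cc1`

Which bonds have to be made and broken among Si2, N6, C3 and O5 in `COc1ccc([N:6]([SiH3:2])[C:3](C)=[O:5])cc1>>COc1ccc(/[N:6]=[C:3](\C)[O:5][SiH3:2])cc1`? As drawn, from left to right, this step is a 1,3-shift of a silyl group from nitrogen to oxygen.

What is the starting molecule? It is an acetamide with a fully substituted nitrogen. N6 carries three groups: the silyl group through Si2, the acetyl group through C3, and a benzene ring. That ring bears a methoxy group para to N6. Si2 holds three hydrogens besides its bond to N6. C3 holds a methyl group, a single bond to N6 and a double bond to O5. O5 has no other neighbour.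

How are the reacting atoms connected? They form a chain, with C3 between N6 and O5. Si2 is attached at the N6 end of that chain, and O5 stands at the free end.

Which changes connect the two structures? The Si2-N6 bond breaks, and the Si2-O5 bond forms. N6-C3 rises to a double bond, and C3-O5 drops to a single bond. The methyl group, the benzene ring and the methoxy group keep their connections as drawn.

What is new in the product? `COc1ccc(/[N:6]=[C:3](\C)[O:5][SiH3:2])cc1` is a silyl imidate, an isomer of the starting amide. N6 now has two neighbours, C3 and the benzene ring, and O5 now bridges C3 and Si2. Both molecules are neutral as drawn, with no formal charge on any atom.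

Electronic energies in the gas phase, barriers from the reactant at its lowest located minimum; both levels on geometries from B3LYP-D3(BJ)/def2-SVP. At B3LYP/def2-SVP this step's barrier is 11.5 kcal/mol, at B3LYP-D3(BJ)/def2-SVP 12.8 kcal/mol: a move by +1.3 kcal/mol. Over 137 steps of the class, computed alike, that change has a median of +1.0 kcal/mol; its middle eight tenths run from +0.6 kcal/mol to +1.5 kcal/mol: this step lies inside that span. The barrier at B3LYP/def2-SVP with the class's median added came within 0.5 kcal/mol of the barrier at B3LYP-D3(BJ)/def2-SVP in eight of ten or more of these steps: allow for as much on a next step of the class. On this step itself 11.5 kcal/mol with the median added gives 12.5 kcal/mol, 0.3 kcal/mol from the 12.8 kcal/mol at B3LYP-D3(BJ)/def2-SVP: within that allowance; with nothing added the two barriers lie 1.3 kcal/mol apart; this step is one of the 137 steps counted.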